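I start with the drawing: `C[N:4]([SiH3:6])[C:7](c1ccc(C#N)cc1)=[O:2]>>C/[N:4]=[C:7](\c1ccc(C#N)cc1)[O:2][SiH3:6]`. N4 carries a methyl group and the silyl group around Si6. C7 carries O2, N4 and an aryl ring, and that ring has a cyano group para to C7. On the left, C7 is double-bonded to O2. On the right, C7 is double-bonded to N4, and the silyl group sits on O2. Nothing leaves: one molecule goes in and one comes out.

The step drawn here, read from left to right, is a 1,3-shift of a silyl group from nitrogen to oxygen.

I write down the changes. Si6-O2 forms. Si6-N4 breaks. N4-C7 rises to a double bond. C7-O2 drops to a single bond.

How high should the barrier be? A blind forecaster read these same structures. The forecaster expected O2 to act as an internal nucleophile toward silicon. It reasoned that Si6 would tolerate bridging between N4 and O2. It thought the amide geometry would already hold the oxygen close to the silicon. It judged that bond-angle compression at silicon and C7 would pay for the bridge. It argued that the small silyl group would keep the barrier below that of a carbon migration.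

And where should the step end? The forecaster reasoned that the amide would pay a price on becoming an imidate. It thought the cyano group would make that price smaller. It argued that the silicon-oxygen bond would be stronger than the silicon-nitrogen bond. It concluded that these effects would nearly balance, with the imidate side slightly favoured.

Now I need an energy, under one convention: unless something else is named, an energy here is an electronic energy at ωB97M-V/def2-TZVP on geometries from B3LYP-D3(BJ)/def2-SVP in the gas phase, and a barrier is counted from the reactant at its lowest located minimum. The calculation finds a 10.8 kcal/mol barrier in electronic energy above the reactant at its lowest located minimum at ωB97M-V/def2-TZVP//B3LYP-D3(BJ)/def2-SVP in the gas phase. The blind forecast of 24.0 kcal/mol for the barrier in electronic energy above the reactant at its lowest located minimum at ωB97M-V/def2-TZVP//B3LYP-D3(BJ)/def2-SVP in the gas phase came out 13.2 kcal/mol too high.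

From where does the count begin? I have a second zero to try: the minimum that the path itself starts from. That start yields a 10.8 kcal/mol barrier in electronic energy above the minimum at the reactant end of the path at ωB97M-V/def2-TZVP//B3LYP-D3(BJ)/def2-SVP in the gas phase.

Next I keep the geometries and change the level. On the geometries optimised at B3LYP-D3(BJ)/def2-SVP, the saddle point's and those of the minima on both sides, the barrier in electronic energy above the reactant at its lowest located minimum in the gas phase comes to 12.4 kcal/mol at B3LYP-D3(BJ)/def2-SVP, 10.3 kcal/mol at B3LYP/6-31G(d), 14.1 kcal/mol at M06-2X/6-311+G(d,p), 12.7 kcal/mol at ωB97X-D/def2-SVP and 10.8 kcal/mol at ωB97M-V/def2-TZVP.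

I set each of these beside the level of the geometry. Take the first neighbour: going from B3LYP-D3(BJ)/def2-SVP to B3LYP/6-31G(d)//B3LYP-D3(BJ)/def2-SVP, in electronic energy in the gas phase, lowers the barrier, counted from the reactant at its lowest located minimum, by 2.1 kcal/mol. Then the second: going from B3LYP-D3(BJ)/def2-SVP to M06-2X/6-311+G(d,p)//B3LYP-D3(BJ)/def2-SVP, in electronic energy in the gas phase, raises the barrier, counted from the reactant at its lowest located minimum, by 1.7 kcal/mol. Then the third: going from B3LYP-D3(BJ)/def2-SVP to ωB97X-D/def2-SVP//B3LYP-D3(BJ)/def2-SVP, in electronic energy in the gas phase, moves the barrier, counted from the reactant at its lowest located minimum, by 0.3 kcal/mol, which counts as about the same.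

I turn to where the step leads. The path has a 3.0 kcal/mol reaction energy in electronic energy between the minima at the two ends of the path at ωB97M-V/def2-TZVP//B3LYP-D3(BJ)/def2-SVP in the gas phase. The two sides have a 3.0 kcal/mol reaction energy in electronic energy between the separate, relaxed molecules of the two sides at ωB97M-V/def2-TZVP//B3LYP-D3(BJ)/def2-SVP in the gas phase. The geometry's level has a 4.6 kcal/mol reaction energy in electronic energy between the minima at the two ends of the path at B3LYP-D3(BJ)/def2-SVP in the gas phase. The blind forecast of -1.0 kcal/mol for the reaction energy in electronic energy between the separate, relaxed molecules of the two sides at ωB97M-V/def2-TZVP//B3LYP-D3(BJ)/def2-SVP in the gas phase came out 4.0 kcal/mol too low.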